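`CC[N:7]=[N+:8]=[N-:9].FC(F)(F)OC[C:1]#[CH:3]>>CC[n:7]1[n:8][n:9][c:1](COC(F)(F)F)[cH:3]1`

`CC[N:7]=[N+:8]=[N-:9].c1coc(C[C:1]#[CH:3])n1>>CC[n:7]1[n:8][n:9][c:1](Cc2ncco2)[cH:3]1`

As drawn, from left to right, either reaction is a 1,3-dipolar cycloaddition of an azide to an alkyne.

Same in both the trifluoromethoxy member and the oxazol-2-yl member: ethyl azide and the reacting end of the alkyne. The azide is a chain of three nitrogens, with the ethyl group on N7, N8 in the middle and N9 at the free end. The alkyne is terminal: C3 carries a hydrogen, C1 carries a methylene carbon, and C3-C1 is the triple bond. Two bonds form, N7-C3 and N9-C1, and no bond breaks as drawn. N7-N8, N8-N9 and C3-C1 stay on as bonds of the new ring.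

What differs is the group on that methylene carbon. In the trifluoromethoxy member it is a trifluoromethoxy group, joined through its oxygen. In the oxazol-2-yl member it is an oxazole ring of five atoms, joined through the ring carbon between its oxygen and its nitrogen. In both, the group is off the reacting atoms: the methylene stands between it and C1. Each product is a triazole, its ring made of N7, N8, N9, C1 and C3, with the ethyl group on N7, a hydrogen on C3, and the methylene with its group on C1.

No lower barrier is named where the two lie within 1.0 kcal/mol; one set of geometries, from B3LYP-D3(BJ)/def2-SVP, serves both kinds of energy, and the harmonic frequencies come from there too; for either member a barrier is the height above the separated molecules; the level B3LYP-D3(BJ)/def2-SVP and the gas phase apply to every barrier here; 298.15 K and 1 atm, ideal gas, are the conditions of the free energies; at the saddle point the two molecules move as one: of two molecules' translation and rotation only one molecule's is left, and the free energy counts that loss where the electronic energy does not.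

In electronic energy, the trifluoromethoxy member has a barrier of 11.1 kcal/mol and the oxazol-2-yl member one of 13.4 kcal/mol: the two lie 2.3 kcal/mol apart, and the trifluoromethoxy member has the lower barrier.

The trifluoromethoxy member comes to a barrier of 22.9 kcal/mol in free energy, the oxazol-2-yl member to one of 25.6 kcal/mol; between the two lies a gap of 2.7 kcal/mol, the trifluoromethoxy member being the lower.

Going from electronic energy to free energy, the barrier of the trifluoromethoxy member moves by +11.8 kcal/mol, that of the oxazol-2-yl member by +12.2 kcal/mol; taken as the oxazol-2-yl member's barrier less the trifluoromethoxy member's, the gap is +2.3 kcal/mol in electronic energy and +2.7 kcal/mol in free energy, a move of 0.4 kcal/mol.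

Taking the counted pairs of the class together, 420 pairs of 327 reactions, barriers move by 12.5 kcal/mol in the median, gaps by 0.5 kcal/mol, each taken without its sign; in eight of ten pairs the gap moves by 1.0 kcal/mol at most; counted over the 226 pairs whose gap is called in electronic energy: the same order in free energy in 165, the other order in 3, too close to call in 58; this pair is among those counted.

With a further pair of the class in view, what the gap is in electronic energy serves as the estimate in free energy, and eight of ten stay within 1.0 kcal/mol of that; against a gap's 0.5 kcal/mol, a barrier's own median move is 12.5 kcal/mol: twice as much or more; these numbers leave aside how near the harmonic treatment comes to the truth.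

With 0.4 kcal/mol, the move of this pair's gap lies within the allowance of 1.0 kcal/mol; the order of the two holds, with the trifluoromethoxy member the lower in electronic energy as in free energy.

How often such an estimate holds was counted on some computed cases of the class; for further cases it may hold less often.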